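`C[C:6](C)=[CH2:4].[H]/N=[C:7](\C)[O:9]C`

Exam question: which bonds among C7, C6, C4 and O9 have to be made and broken in `C[C:6](C)=[CH2:4].[H]/N=[C:7](\C)[O:9]C>>[H]/N=[C:7](\C)[C:6](C)(C)[CH2:4][O:9]C`, and what does the saddle point of this step cost?

What changes in this step is this: a carbon-carbon bond forms, a carbon-oxygen bond forms, a carbon-oxygen bond breaks and a carbon-carbon double bond becomes a single bond; the class of this step holds steps that start from two molecules, taken from a public data set and computed anew, that share one pattern of such changes with it. The sorting looks at the changing bonds and at which of them share an atom, at nothing beyond in the molecules; the members hold up to 10 non-hydrogen atoms.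

C7-C6 and O9-C4 have to be made, C7-O9 has to be broken, and C6-C4 drops to a single bond. The two molecules are the alkene `[CH2:4]=[C:6](C)C` and the imidate `[H]/N=[C:7](\C)[O:9]C`. In the alkene, C6 is the end of the double bond that bears two methyl groups, and C4 is the methylene end, bearing two hydrogens. In the imidate, C7 bears a methyl group, is double-bonded to a nitrogen that carries one hydrogen, and is singly bonded to O9. O9 links C7 to a methyl group and has no other partner. At the saddle point C7, C6, C4 and O9 form a ring of four atoms, whose four sides are the four changing bonds. The product, `[H]/N=[C:7](\C)[C:6](C)(C)[CH2:4][O:9]C`, is told by its two new bonds: C6 now bears C7 beside C4 and its two methyl groups, and C4 is a methylene that bears O9. C7 now bears its methyl group, the nitrogen and C6, and has no oxygen on it.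

Both barriers count from the separated molecules, at B3LYP-D3(BJ)/def2-SVP, with geometries and harmonic frequencies of that level, as ideal gases at 298.15 K and 1 atm each; in this class two molecules meet at the saddle point. The Gibbs free energy of activation is the electronic barrier plus the changes in zero-point energy and thermal enthalpy, plus the entropy term, which is minus the temperature times the change in entropy. For this step the calculation gives 65.9 kcal/mol in electronic energy and 78.3 kcal/mol in free energy: its correction is +12.4 kcal/mol. Taken alone the entropy term amounts to +13.2 kcal/mol; joining two freely moving molecules into one unit at the saddle point trades translation and rotation for vibration. 170 of this class's steps give a median correction of +12.6 kcal/mol; their middle four fifths span +9.8 kcal/mol to +14.2 kcal/mol; the step told here lies inside that range. An estimate for a further step of the class: its electronic barrier and 12.6 kcal/mol on top, give or take 2.8 kcal/mol; at least four counted steps in five bear that out. Tried on this step: 65.9 kcal/mol and 12.6 kcal/mol add up to 78.5 kcal/mol; the calculation gives 78.3 kcal/mol: 0.2 kcal/mol off, inside the margin.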